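Read as drawn, `C[C:5]#[N+:9][O-:7].CC(=O)[C:6]1=[CH:2]C(=O)C=CC1=O>>CC(=O)[C@:6]12C(=O)C=CC(=O)[C@H:2]1[C:5](C)=[N:9][O:7]2` puts a methyl group on C5 of the left-hand molecule. In the right-hand molecule an acetyl group sits on C6, a ring carbonyl group stands next to C6, a second ring carbonyl group stands next to C2, and C2 carries a hydrogen. As drawn, from left to right, this step is a 1,3-dipolar cycloaddition of a nitrile oxide to an alkene.

What are the two molecules? The left-hand one is acetonitrile oxide, with the atoms C5, N9 and O7 in a row. C5 is joined to N9 by a triple bond, N9 carries a formal positive charge and O7 a formal negative charge. The right-hand one is a benzoquinone bearing an acetyl group: a six-membered ring with two carbonyl groups opposite each other and two ring double bonds. One of these double bonds is C2-C6; the other has a hydrogen on each of its carbons.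

Which bonds change? Two bonds form, C5-C2 and O7-C6. In the same step C2-C6 drops to a single bond and C5-N9 drops to a double bond.

Which end of the oxide meets which ring carbon? Carbon C5 bonds to C2, the ring carbon with the hydrogen, and oxygen O7 bonds to C6, the ring carbon with the acetyl group.

What is new in the product? A ring closes through C2, C5, N9, O7 and C6, and it shares C2-C6 with the six-membered ring. C6 now bears O7 beside its acetyl group, C2 bears C5 beside its hydrogen, and the formal charges are gone.

Geometries from B3LYP-D3(BJ)/def2-SVP; on them electronic energies in the gas phase, barriers from the complex of the two partners. The barriers here count from the complex to which the two molecules first bind: at B3LYP-D3(BJ)/def2-SVP it lies 12.3 kcal/mol below them, and from them the barrier would read -1.9 kcal/mol, a negative number. Keep basis-set superposition in mind: with a double-zeta basis, partners that sit close use each other's basis functions, so the complex and the saddle point both come out a few kcal/mol too low relative to the separated molecules.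

From B3LYP-D3(BJ)/def2-SVP to ωB97M-V/def2-TZVP this step's barrier goes from 10.4 kcal/mol to 13.1 kcal/mol: by +2.7 kcal/mol. Among the 1,474 steps of its class computed alike the median move is +2.7 kcal/mol; between +1.7 kcal/mol and +3.5 kcal/mol lie eight of ten: this step lies inside that span. Add the class's median to a barrier at B3LYP-D3(BJ)/def2-SVP: in eight of ten or more of these steps the sum lay within 1.0 kcal/mol of the barrier at ωB97M-V/def2-TZVP; on a next step of the class allow for as much. On this step itself 10.4 kcal/mol with the median added gives 13.1 kcal/mol, 0.0 kcal/mol from the 13.1 kcal/mol at ωB97M-V/def2-TZVP: within that allowance; with nothing added the two barriers lie 2.7 kcal/mol apart; this step is itself among the 1,474 steps counted.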